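Student: When `C=CO` meets `CN=C=O` and ends up as `CC(O)N1CC1=O`, what happens to the bonds along the way, and in what sequence?

Tutor: Let us stand at the reactant end, with every bond still as drawn. Here is the reaction with labels on the reacting atoms: `O[CH:6]=[CH2:9].O=[C:8]=[N:5][CH3:7]>>O=[C:8]1[N:5]([CH:6](O)[CH3:9])[CH2:7]1`. In `O[CH:6]=[CH2:9]` the carbon C6 carries the hydroxyl group and is doubly bonded to the methylene end C9. In `O=[C:8]=[N:5][CH3:7]` the nitrogen N5 sits between the methyl carbon C7 and the carbonyl carbon C8, and H7 is one of the hydrogens on C7.

Now compare this with the product, `O=[C:8]1[N:5]([CH:6](O)[CH3:9])[CH2:7]1`. H7 has left the methyl carbon and sits on C9, so C7-H7 breaks and C9-H7 forms. The nitrogen has picked up C6, so C6-N5 forms. And C7 is now joined to C8, so C7-C8 forms and closes a ring of three atoms, made of N5, C7 and C8. Meanwhile C6-C9 drops to a single bond, and so does N5-C8. The reacting atoms at the transition state form a ring of six atoms.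

That leaves questions the drawing alone leaves open. Do these changes run in one stage or in several? Which of them comes before the ring closure? Where on the path does the transition state lie, and how high is it?

Two conventions before we walk: the charges are IAO charges and the bond orders are of Wiberg's kind, in the IAO basis; and unless something else is named, an energy here is an electronic energy at B3LYP-D3(BJ)/def2-SVP in the gas phase, and a barrier is counted from the complex of the two partners.

Look at the start of the stretch, and ask where H7 stands between its two carbons and what separates N5 from C6 and C7 from C8. There, 1% into the stretch of the path in which the bonds change, the electronic energy at B3LYP-D3(BJ)/def2-SVP in the gas phase stands at 28.3 kcal/mol above the complex of the two partners; C9-H7 is 1.99 Å long (bond order 0.05), C7-C8 is 2.35 Å long (0.02), C6-N5 is 2.16 Å long (0.11), C7-H7 is 1.11 Å long (0.90).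

As for the course of the path, along the path the bonds change in one stage. On the sequence around the ring closure, along the path C7-H7 changes before C7-C8, and along the path C6-N5 changes before C7-C8.

Where is the top? In the calculation the transition state comes at 39% of the stretch of the path in which the bonds change. Its height comes out as a barrier in electronic energy above the complex of the two partners at B3LYP-D3(BJ)/def2-SVP in the gas phase that comes to 64.4 kcal/mol. A single-point energy on the same geometry yields a barrier in electronic energy above the complex of the two partners at ωB97M-V/def2-TZVP//B3LYP-D3(BJ)/def2-SVP in the gas phase that comes to 68.1 kcal/mol.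

What remains to look at is the product end. Ask there what is left of the old bond from C7 to H7, and what the small ring still has to do. In the computed path, 95% into the stretch of the path in which the bonds change, the electronic energy at B3LYP-D3(BJ)/def2-SVP in the gas phase stands at 35.8 kcal/mol above the complex of the two partners; C9-H7 is 1.10 Å long (bond order 0.95), C7-C8 is 1.75 Å long (0.74), C6-N5 is 1.47 Å long (0.90), C7-H7 is 2.36 Å long (0.01).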